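The bonds to be made in `CC(=O)c1ccc([C:1](=[O:3])[CH:10]=[C:2]=[O:9])cc1.CO[C:6]#[CH:5]>>CO[c:6]1[c:2](=[O:9])[cH:10][c:1](-c2ccc(C(C)=O)cc2)[o:3][cH:5]1` are O3-C5 and C2-C6; every bond of the reactants stays in place, some at a changed order. As drawn, from left to right, this step is a [4+2] cycloaddition of an alpha-oxoketene with an alkyne to a 4H-pyran-4-one. The alpha-oxoketene `CC(=O)c1ccc([C:1](=[O:3])[CH:10]=[C:2]=[O:9])cc1` offers an open chain of four reacting heavy atoms: O3, C1, C10 and C2. O3 is the oxygen of a ketone carbonyl at C1. C1 also carries a phenyl ring, and that ring bears an acetyl group para to C1; this acetyl group takes no part in the bond changes as drawn. C10 bears one hydrogen and is joined by a double bond to C2, the middle carbon of the ketene unit, and C2 holds O9 as the terminal oxygen of that unit. The alkyne `[CH:5]#[C:6]OC` offers two carbons: C6 bears a methoxy group through its oxygen, and C5 bears one hydrogen. The two ends of the chain, O3 and C2, meet these two carbons: O3 bonds to the hydrogen-bearing C5, and C2 bonds to the methoxy-bearing C6. Within the chain, O3-C1 drops to a single bond, C1-C10 rises to a double bond and C10-C2 drops to a single bond. The triple bond C5-C6 becomes a double bond. The product `CO[c:6]1[cH:5][o:3][c:1](-c2ccc(C(C)=O)cc2)[cH:10][c:2]1=[O:9]` has a new six-membered ring of O3, C1, C10, C2, C6 and C5, with O3 as the ring oxygen between C1 and C5, and with C2 now a ring ketone carbon that holds O9 as its carbonyl oxygen. Barriers from the separated molecules, in electronic energy, in the gas phase, on geometries optimised at B3LYP-D3(BJ)/def2-SVP. From B3LYP-D3(BJ)/def2-SVP to ωB97M-V/def2-TZVP this step's barrier goes from 17.1 kcal/mol to 25.2 kcal/mol: by +8.1 kcal/mol. Eight of ten of the 47 steps of its class computed alike show a move between +6.1 kcal/mol and +8.3 kcal/mol, with a median of +7.3 kcal/mol: this step lies inside that span. For a next step of this class computed alike: add the class's median to the barrier at B3LYP-D3(BJ)/def2-SVP and allow for 1.2 kcal/mol: so near the sum came to the barrier at ωB97M-V/def2-TZVP in eight of ten or more of these steps. This step's own sum, 24.4 kcal/mol, misses its barrier at ωB97M-V/def2-TZVP by 0.8 kcal/mol: within the allowance.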